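`CS[C:7](=[S:3])[O:9][C@H:8](C=O)[CH2:5]C(F)(F)F>>CS[C:7]([SH:3])=[O:9].O=C/[CH:8]=[CH:5]/C(F)(F)F`

`CO[CH2:5][C@H:8](C=O)[O:9][C:7](SC)=[S:3]>>CO/[CH:5]=[CH:8]/C=O.CS[C:7](=[O:9])[SH:3]`

One class holds both reactions shown: taken from left to right as drawn, either one is a Chugaev elimination.

The two structures differ in one group, the one on C5: the trifluoromethyl member carries a trifluoromethyl group there, the methoxy member a methoxy group. The left-hand side of each reaction holds one molecule. In it, C8 carries a formyl group and O9; O9 is joined to C7, which bears a methylsulfanyl group and a double bond to S3; and C5, joined to C8, carries H5. The right-hand side holds two molecules: an aldehyde with a double bond between C5 and C8, and a molecule in which C7 bears a methylsulfanyl group, O9 and S3, with the former H5 now on S3. The H5-S3 bond is new on the right-hand side, and the H5-C5 and C8-O9 bonds are gone. C5-C8 rises to a double bond, O9-C7 rises to a double bond, and C7-S3 drops to a single bond. On the left-hand side, the changed group stands directly on C5, an atom whose bonds change, and next to C8. On the right-hand side, it stands on C5 of the new double bond, again directly on an atom whose bonds have changed.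

Reaction energies are ranked with their signs, the more negative being the lower, and not ranked at 1.0 kcal/mol or less apart; reactants and products keep the structures optimised at B3LYP-D3(BJ)/def2-SVP, where their harmonic frequencies are computed as well; neither the level nor the medium changes: each number is a reaction energy at B3LYP-D3(BJ)/def2-SVP in the gas phase; either member's reaction energy is a difference between the separate, relaxed molecules of the two sides: right-hand side less left-hand side; in the zero-point-corrected energy each molecule's electronic energy is raised by the zero-point energy of its harmonic vibrations. In electronic energy the trifluoromethyl member shows a reaction energy of 15.2 kcal/mol, the methoxy member one of -0.4 kcal/mol, so that the methoxy member lies 15.6 kcal/mol lower. Taken in the zero-point-corrected energy, the reaction energy is 10.6 kcal/mol in the trifluoromethyl member's case and -4.2 kcal/mol in the methoxy member's: a difference of 14.8 kcal/mol, and the methoxy member lies lower. Run the methoxy member's reaction forwards and the trifluoromethyl member's backwards, on paper: the energy of that exchange is the methoxy member's reaction energy less the trifluoromethyl member's. The shifts from electronic energy to the zero-point-corrected energy are -4.6 kcal/mol (the trifluoromethyl member) and -3.8 kcal/mol (the methoxy member); the difference between the two changes by 0.8 kcal/mol, from -15.6 kcal/mol to -14.8 kcal/mol. Within the class (124 counted pairs from 141 reactions), the median shift of a reaction energy is 5.1 kcal/mol in size, the median change of a difference 0.2 kcal/mol; eight in ten differences change by 0.4 kcal/mol or less; 96 pairs can be ranked in electronic energy, and in the zero-point-corrected energy the ranking is unchanged in 94, reversed in none and lost, as too close, in 2; the pairs counted for the class include this pair. If a further pair from the class is to be judged, take the difference as it stands in electronic energy and use that value in the zero-point-corrected energy: eight pairs out of ten stay within 0.4 kcal/mol; in 94 of the 96 ranked pairs the lower member stays the same; single reaction energies are shifted at least twice as much, 5.1 kcal/mol against 0.2 kcal/mol in the median; the counts compare one setting with the other and give no verdict on the harmonic treatment. This pair: a change of 0.8 kcal/mol in the difference, outside the 0.4 kcal/mol that covers eight pairs in ten; the methoxy member stays the lower member, in electronic energy and in the zero-point-corrected energy.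

How often such an estimate holds was counted on some computed cases of the class; for further cases it may hold less often.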